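Bonds to account for in `CC(=O)c1cccc[c:7]1[O:9][C:2](C)=[S:6]>>CC(=O)c1cccc[c:7]1[S:6][C:2](C)=[O:9]`: C7-S6 forms and C7-O9 breaks. The step drawn here, read from left to right, is a 1,3 shift of an aryl group from oxygen to sulfur in O-aryl thiono compounds.

Reading the drawing, C7 is a carbon of the benzene ring, and the ring carbon next to it carries the acetyl group. In the reactant C7 holds O9, O9 holds C2, and C2 carries a methyl group and is double-bonded to S6. In the product C7 holds S6, S6 holds C2, and C2 is double-bonded to O9, with its methyl group still in place. On both sides of the arrow C2 is bonded to both O9 and S6. Across the arrow O9-C2 rises to a double bond and C2-S6 drops to a single bond.

Open questions for later me. Is there an intermediate on the way? How long are C7-S6 and C7-O9 at the saddle point? How far has each bond come there, and where does that put the saddle point between the two ends? What happens to the charges on S6 and O9? How high is the barrier, and where does the step end?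

On the intermediate question, the path runs in one stage. For the geometry, the saddle point has C7-S6 at 2.20 Å and C7-O9 at 1.80 Å at the transition state. One reference length comes from the start of the step, a C7-O9 distance of 1.38 Å at the reactant end of the path. The other comes from its end, a C7-S6 distance of 1.78 Å at the product end of the path.

Now for how far each bond has come. The charges are IAO charges and the bond orders are of Wiberg's kind, in the IAO basis, at B3LYP-D3(BJ)/def2-SVP. The optimised saddle point carries a C7-S6 bond order of 0.61 at the transition state and a C7-O9 bond order of 0.49. Around C2 it has an O9-C2 bond order of 1.47 and a C2-S6 bond order of 1.37. As progress, C7-S6 stands at 59% of its change in bond order, and C7-O9 stands at 50% of its change in bond order. Averaged, the two forming and breaking bonds have made 54% of their change in bond order on average. As for where it lies between the two ends, this is a central transition state.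

What motion carries the system across? The saddle point has a single imaginary frequency of 581i cm-1. Of the stretching of the two forming and breaking bonds in the imaginary mode, C7-O9 makes up 80%.

Which of the two heteroatoms gives up electrons on the way to the saddle point? On the sulfur side the calculation has S6 with a charge of -0.15 e at the reactant end of the path, against S6 with a charge of 0.03 e at the transition state. On the oxygen side it has O9 with a charge of -0.27 e at the reactant end of the path, against O9 with a charge of -0.33 e at the transition state.

Now the energies. Unless the sentence names something else, read every energy as electronic energy at ωB97M-V/def2-TZVP on geometries from B3LYP-D3(BJ)/def2-SVP in the gas phase and every barrier as measured from the minimum at the reactant end of the path. For the height of the step, keeping the structures of the saddle point and of the minima on both sides as B3LYP-D3(BJ)/def2-SVP gave them, the barrier in electronic energy above the minimum at the reactant end of the path in the gas phase is 38.4 kcal/mol at B3LYP-D3(BJ)/def2-SVP, 43.6 kcal/mol at M06-2X/6-31G(d), 39.7 kcal/mol at ωB97X-D/6-311+G(d,p), 41.8 kcal/mol at ωB97X-D/def2-SVP and 39.4 kcal/mol at ωB97M-V/def2-TZVP. Does a polar continuum around the molecule shift that height? In the calculation, the barrier, counted from the reactant at its lowest located minimum, moves by 0.4 kcal/mol on the way from the gas phase into the SMD (solvation model based on density) continuum model of acetonitrile, at B3LYP-D3(BJ)/def2-SVP, in electronic energy: the two values count as about the same. The step ends with a -9.9 kcal/mol reaction energy in electronic energy between the minima at the two ends of the path at ωB97M-V/def2-TZVP//B3LYP-D3(BJ)/def2-SVP in the gas phase.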